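`N#[C:3][NH:5][CH:1]=[CH2:8]`

Nitrogen N5 carries a cyano group and a vinyl group, and you can read both straight off the drawing: `N#[C:3][NH:5][CH:1]=[CH2:8]>>[H]/[N:5]=[CH:1]/[CH2:8][C:3]#N`. What is called its class here: steps of two public data sets, computed anew, whose bonds form, break and change in order between the same elements and in the same pattern as this one's.

What sits at each reacting atom in your reactant? C3 is the carbon of the cyano group: a triple bond runs from it to the unlabelled nitrogen, and its one other bond goes to N5. N5 holds a hydrogen besides C3 and C1. C1 is the inner carbon of the vinyl group, with one hydrogen and a double bond to C8. C8 is the terminal carbon, a methylene end with two hydrogens. Neither structure as drawn holds a ring or a formal charge.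

Where does the cyano group go? Compare the two sides of the arrow and you find it on the terminal carbon of the old vinyl group. N5-C3 breaks and C8-C3 forms. What becomes of the double bond? C1-C8 drops to a single bond, and N5-C1 rises to a double bond. C1 stays joined to both N5 and C8; for these two bonds, you see, the order changes and the partners stay. Does the triple bond of the cyano group change? It stands as drawn on both sides, and no bond to hydrogen changes either.

How many atoms take part? Four: C3, N5, C1 and C8. At the saddle point these reacting atoms form a ring of four atoms.

Your product is an imine: N5 now bears a double bond to C1, and C8 bears the cyano group.

Both barriers are electronic energies in the gas phase, counted from the minimum at the reactant end of the path, on geometries from B3LYP-D3(BJ)/def2-SVP. The barrier of this step: 66.4 kcal/mol at M06-2X/def2-TZVP; 64.4 kcal/mol at ωB97M-V/def2-TZVP; the move, -2.0 kcal/mol. That move has a median of -1.6 kcal/mol in its class (196 steps computed alike) and runs from -2.2 kcal/mol to 0.0 kcal/mol in eight of ten: this step lies inside that span. Add the class's median to a barrier at M06-2X/def2-TZVP: in eight of ten or more of these steps the sum lay within 1.6 kcal/mol of the barrier at ωB97M-V/def2-TZVP; on a next step of the class allow for as much. On this step itself 66.4 kcal/mol with the median added gives 64.8 kcal/mol, 0.4 kcal/mol from the 64.4 kcal/mol at ωB97M-V/def2-TZVP: within that allowance; without the median added the miss is 2.0 kcal/mol; this step is one of the 196 steps counted.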